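Take this reaction and read off, as drawn, the groups on and next to the reacting atoms: `C[C:2](C)=[CH:1]O.C[CH2:7][CH:9]=O>>C[C:2](C)([CH:1](O)[CH:9]=O)[CH2:7]C`. The steps of one class all share one pattern of changing bonds between the same elements; in this step two carbon-carbon bonds form, a carbon-carbon bond breaks and a carbon-carbon double bond becomes a single bond; the members are steps that start from two molecules, taken from a public data set and computed anew. Of a structure only the changing bonds, and which of them have an atom in common, decide on membership; 10 non-hydrogen atoms is the largest member's size.

What do you have on the left? One molecule, `C[C:2](C)=[CH:1]O`, is an enol: C1 and C2 share the carbon-carbon double bond, C1 bears the hydroxyl group and one hydrogen, and C2 bears two methyl groups. The other, `C[CH2:7][CH:9]=O`, is the aldehyde propanal: C9 is the aldehyde carbon, with its hydrogen and its doubly bonded oxygen, and C7 is the methylene carbon attached to it, which bears a methyl group. Which bonds change? C7-C9 breaks, and this is the bond that links the ethyl group of the aldehyde to its formyl group. C7-C2 forms, C9-C1 forms, and C2-C1 drops to a single bond. At the saddle point, C1, C2, C7 and C9 form a ring of four atoms. And what is new in the product, `C[CH2:7][C:2](C)(C)[CH:1](O)[CH:9]=O`? C2 now bears an ethyl group beside its two methyl groups, and C1 now bears a formyl group beside its hydroxyl group and its hydrogen.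

Measured from the separated molecules, the two barriers share one level, B3LYP-D3(BJ)/def2-SVP in the gas phase, which also gave geometries and harmonic frequencies; in this class two molecules meet at the saddle point. Zero-point energy is what a molecule's vibrations keep at absolute zero; a barrier takes in its change from starting point to saddle point. With zero-point energy the barrier of this step reads 61.6 kcal/mol, in electronic energy 60.9 kcal/mol: they differ by the correction, +0.7 kcal/mol. 186 steps of the class are counted: their median correction is +0.9 kcal/mol, and four of five run from +0.1 kcal/mol to +1.5 kcal/mol; this step's correction lies inside that range. To estimate a further step of this class, add 0.9 kcal/mol to its electronic barrier and expect to be within 0.8 kcal/mol, as for at least four in five counted steps. Tried on this step: 60.9 kcal/mol and 0.9 kcal/mol add up to 61.8 kcal/mol; the calculation gives 61.6 kcal/mol: 0.2 kcal/mol off, inside the margin.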